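What could the forecaster see, and what could it not? It had the structures, the bonds that change, the level and the medium; it saw no number of the calculation. The step as drawn is `O=[C:8]1[CH2:9][C@:6](c2ccccc2)(c2ccc(F)cc2)[O:3]1>>O=[C:8]=[CH2:9].Fc1ccc([C:6](c2ccccc2)=[O:3])cc1`. The step drawn here, read from left to right, is a [2+2] cycloreversion of a beta-lactone to a ketene and a carbonyl compound. The reactant holds a four-membered ring of O3, C8, C9 and C6. C8 carries the carbonyl oxygen, C9 is a methylene, and C6 bears a phenyl ring and a fluorophenyl ring besides O3. C9-C6 and O3-C8 break. C9-C8 rises to a double bond in the ketene, and C6-O3 rises to a double bond in the carbonyl compound. The drawing leaves three things unknown: how far each bond stretches at the saddle point, what the transition state looks like, and how much energy the climb takes.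

The forecaster judged C9-C6 to be the weaker partner. The forecaster reasoned that charge would build on C6 as this bond stretched, with both aryl rings and the lone pairs of O3 there to stabilise it. The forecaster expected C9 to pass negative charge on to the acyl oxygen. C9-C6 should therefore be far advanced at the saddle point, while O3-C8 should lag and stay partly intact. The forecaster reasoned that ketene would be a high-energy partner and that the step would be uphill. It expected bond breaking and charge separation to set a barrier that opening the ring would repay only in part. The forecaster concluded that an uphill step with both breaking bonds long should resemble the products at the saddle point, and it judged the transition state late.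

Each of these claims needs a number. Is there a saddle point between the ring and the two products? The calculation locates one, with a single imaginary frequency of 268i cm-1. How far has the carbon-carbon ring bond stretched there? The computed path takes the ring from a C9-C6 distance of 1.55 Å at the reactant end of the path to a C9-C6 distance of 2.42 Å at the transition state. The forecast of 2.25 Å for C9-C6 came out 0.17 Å too short. Next comes the carbon-oxygen ring bond that joins O3 to the carbonyl carbon. The optimised structures have an O3-C8 distance of 1.37 Å at the reactant end of the path and an O3-C8 distance of 1.52 Å at the transition state. The forecast of 1.85 Å for O3-C8 came out 0.33 Å too long.

Distances alone leave open how much of each bond remains. By bond order is meant the Wiberg bond order in the IAO basis, by charge the IAO charge, at B3LYP-D3(BJ)/def2-SVP. The saddle point has C9-C6 with a bond order of 0.32 at the transition state and O3-C8 with a bond order of 0.73. Beside them stand C9-C8 with a bond order of 1.31 and C6-O3 with a bond order of 1.17. What share of the whole change do the breaking bonds represent at this point? C9-C6 stands at 67% of its change in bond order, and O3-C8 stands at 30% of its change in bond order. On average the two breaking bonds stand at 49% of their change in bond order. The blind forecast that the transition state would be late does not hold: the saddle point is central.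

How many stages does the path have? Along the path the bonds change in one stage. In what sequence do the two ring bonds change? Along the path C9-C6 changes before O3-C8. The motion at the saddle point can be asked the same question: C9-C6 makes up 82% of the stretching of the two breaking bonds in the imaginary mode, and O3-C8 makes up 18% of the stretching of the two breaking bonds in the imaginary mode.

That leaves the energy, and a convention has to be fixed before any value means anything. What follows is electronic energy with zero-point energy at ωB97M-V/def2-TZVP on geometries from B3LYP-D3(BJ)/def2-SVP in the gas phase wherever nothing else is named, with each barrier counted from the reactant at its lowest located minimum. What separates the two ends of the step? The calculation has a 20.4 kcal/mol reaction energy in electronic energy with zero-point energy between the separate, relaxed molecules of the two sides at ωB97M-V/def2-TZVP//B3LYP-D3(BJ)/def2-SVP in the gas phase. Does a surrounding continuum matter for the climb? Going from the gas phase to the SMD (solvation model based on density) continuum model of acetonitrile at B3LYP-D3(BJ)/def2-SVP, in electronic energy, moves the barrier, counted from the reactant at its lowest located minimum, by 0.5 kcal/mol, which counts as about the same. Going from the gas phase to the SMD (solvation model based on density) continuum model of toluene at B3LYP-D3(BJ)/def2-SVP, in electronic energy, moves the barrier, counted from the reactant at its lowest located minimum, by 0.4 kcal/mol, which counts as about the same. And how high is the barrier itself across the functionals and basis sets tried? On the geometries optimised at B3LYP-D3(BJ)/def2-SVP, the saddle point's and those of the minima on both sides, the barrier in electronic energy with zero-point energy above the reactant at its lowest located minimum in the gas phase comes to 39.5 kcal/mol at B3LYP-D3(BJ)/def2-SVP, 39.2 kcal/mol at B3LYP-D3(BJ)/6-31G(d), 37.7 kcal/mol at B3LYP-D3(BJ)/def2-TZVP, 48.5 kcal/mol at ωB97X-D/def2-TZVP and 48.5 kcal/mol at ωB97M-V/def2-TZVP. The blind forecast of 40.0 kcal/mol for the barrier in electronic energy with zero-point energy above the reactant at its lowest located minimum at ωB97M-V/def2-TZVP//B3LYP-D3(BJ)/def2-SVP in the gas phase came out 8.5 kcal/mol too low.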